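Both reactions open the same kind of molecule: a four-membered ring of one oxygen and three carbons, with a trifluoromethyl group on one end of its carbon-carbon double bond. Both also end in the same kind of product, an open-chain ketone. The cyclopropyl member runs as `FC(F)(F)[C:9]1=[CH:3][C@@H:4](C2CC2)[O:2]1>>FC(F)(F)[C:9](/[CH:3]=[CH:4]/C1CC1)=[O:2]`, and the oxazol-2-yl member runs as `FC(F)(F)[C:9]1=[CH:3][C@H:4](c2ncco2)[O:2]1>>FC(F)(F)[C:9](/[CH:3]=[CH:4]/c1ncco1)=[O:2]`. In each, O2-C4 breaks, O2-C9 rises to a double bond, C3-C4 rises to a double bond and C9-C3 drops to a single bond.

What differs is the group on C4. The cyclopropyl group is a three-membered ring of carbons. The oxazol-2-yl group is a five-membered ring holding one oxygen and one nitrogen, joined through the carbon that stands between them. Both groups are attached to C4 through a carbon. C4 is one end of the breaking bond O2-C4: the change sits directly on a reacting atom, with O2 and C3 as its neighbours in the ring.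

Three questions are open. Does the exchange of this group move the barrier, and in which direction? Does it alter the breaking bond at the transition state? Does it reach the energy of the product?

The energies come next, and energies are given in electronic energy at ωB97M-V/def2-TZVP//B3LYP-D3(BJ)/def2-SVP in the gas phase, unless something else is named, and a barrier is counted from the reactant at its lowest located minimum. For this pair, from the cyclopropyl member to the oxazol-2-yl member the barrier in electronic energy above the reactant at its lowest located minimum at ωB97M-V/def2-TZVP//B3LYP-D3(BJ)/def2-SVP in the gas phase goes up by 1.8 kcal/mol, from 20.4 kcal/mol to 22.2 kcal/mol.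

The change sits on C4, and the bond to take up at each transition state is O2-C4, the one that breaks. In the optimised structures, O2-C4 at the transition state of the cyclopropyl member, 1.99 Å, and that bond at the transition state of the oxazol-2-yl member, 1.97 Å, are about the same. On the question of how far the bonds have changed, by bond order is meant the Wiberg bond order in the IAO basis, at B3LYP-D3(BJ)/def2-SVP. Placed on the path between reactant and product, the transition state is central in both members.

Each step ends in its open-chain ketone, and the reaction energy in electronic energy between the reactant and the product, each at its lowest located minimum at ωB97M-V/def2-TZVP//B3LYP-D3(BJ)/def2-SVP in the gas phase for the oxazol-2-yl member, -28.9 kcal/mol, is lower than that for the cyclopropyl member, -26.4 kcal/mol. The geometries come from a second method, and with it the barrier in electronic energy above the reactant at its lowest located minimum at B3LYP-D3(BJ)/def2-SVP in the gas phase for the cyclopropyl member, 17.5 kcal/mol, and that for the oxazol-2-yl member, 16.6 kcal/mol, are about the same.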